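`CC(=O)O[C:9]1=[CH:7][S:5][C:6](C)(C)[CH:3]=[CH:2]1`

Two methyl groups sit on C6 and an acetoxy group sits on C9, with C6 bonded to S5 and C3, and C9 bonded to C7 and C2, in the reaction `CC(=O)O[C:9]1=[CH:7][S:5][C:6](C)(C)[CH:3]=[CH:2]1>>CC(=O)O/[C:9]([CH:7]=[S:5])=[CH:2]/[CH:3]=[C:6](C)C`. As drawn, from left to right, this step is a six-electron ring opening of a 2H-thiopyran, in which the bond from sulfur to the saturated ring carbon breaks, to an open-chain thiocarbonyl compound with a cis middle double bond. The reactant is a six-membered ring of five carbons and one sulfur, in which S5 is bonded to C7 and C6. The ring holds two carbon-carbon double bonds, C9-C7 and C3-C2, joined through the single bond C2-C9. C7, C2 and C3 each carry one hydrogen, whereas C6 and C9 carry none. The product is an open chain running S5, C7, C9, C2, C3, C6, whose two ends are unbonded. S5-C6 is gone on this side, and no new bond joins two atoms that were unbonded in the ring. S5-C7 rises to a double bond, and sulfur is bonded to C7 alone. C2-C9 rises to a double bond in the middle of the chain, and C6-C3 rises to a double bond at its far end. C9-C7 drops to a single bond, as does C3-C2. In the product, C6 is an alkene carbon bearing its two methyl groups, and C9 is an alkene carbon bearing the acetoxy oxygen and C7. Electronic energies in the gas phase are used throughout; only the level of the energy changes: the geometries are those of B3LYP-D3(BJ)/def2-SVP; each reaction energy is taken between the reactant and the product, each at its lowest located minimum. This step's reaction energy is 10.4 kcal/mol at B3LYP-D3(BJ)/def2-SVP and 17.0 kcal/mol at ωB97M-V/def2-TZVP: the reaction energy shifts by +6.6 kcal/mol. Over 290 counted steps of this class, the same change of level shifts the reaction energy by +5.6 kcal/mol in the median, by +3.8 kcal/mol to +7.0 kcal/mol in eight of ten; this step is among those counted and lies inside that span. For a further step in this class, add 5.6 kcal/mol to the value at B3LYP-D3(BJ)/def2-SVP, and the result estimates its reaction energy at ωB97M-V/def2-TZVP, with a margin of 1.8 kcal/mol (how far the span above reaches from its median); such a margin covers the move from one level to the other and says nothing of the error left at the second. On this step: 10.4 kcal/mol plus 5.6 kcal/mol gives 16.0 kcal/mol, where ωB97M-V/def2-TZVP gives 17.0 kcal/mol, a gap of 1.0 kcal/mol, inside the margin.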